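`c1ccc([N-:1][N+:9]#[CH:7])cc1.COC[CH:5]=[CH2:6]`

What does exchanging the methoxymethyl group on C5 for an allyl group do to the barrier and the transition state of this cycloaddition? The two reactions as drawn are `c1ccc([N-:1][N+:9]#[CH:7])cc1.COC[CH:5]=[CH2:6]>>COC[C@H:5]1[CH:7]=[N:9][N:1](c2ccccc2)[CH2:6]1` and `c1ccc([N-:1][N+:9]#[CH:7])cc1.C=CC[CH:5]=[CH2:6]>>C=CC[C@H:5]1[CH:7]=[N:9][N:1](c2ccccc2)[CH2:6]1`.

In both, the phenyl ring sits on N1, a hydrogen sits on C7, and C6 is a methylene end. The varied group stands on C5, an atom that gains a bond. Two bonds form, C7-C5 and N1-C6, and they close a ring of five atoms, while C5-C6 drops to a single bond and C7-N9 drops from a triple to a double bond. Both groups reach C5 through a methylene carbon. The methoxymethyl group has an oxygen two bonds from C5, and the allyl group has a double bond of its own.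

From these structures one would expect neither group to change the frontier orbitals of the alkene strongly, since neither is conjugated with the reacting double bond. The forecaster reasoned that both groups should act only through weak inductive and through-space effects. It reasoned that the oxygen should pull a little electron density from the alkene and might also make a mild contact with the carbon end of the dipole. The forecaster thought the allyl group would offer a little polarizability of its own. The forecaster judged these effects to be small and opposed, and it expected the two barriers to come out about the same.

Energies are given in electronic energy at ωB97M-V/def2-TZVP//B3LYP-D3(BJ)/def2-SVP in the gas phase and a barrier is counted from the separated molecules, unless something else is named. As to the two barriers themselves, the blind forecast that the two barriers would come out about the same does not hold: the barrier in electronic energy above the separated molecules at ωB97M-V/def2-TZVP//B3LYP-D3(BJ)/def2-SVP in the gas phase for the allyl member, 8.0 kcal/mol, is higher than that for the methoxymethyl member, 5.8 kcal/mol. In the calculation, the barrier in electronic energy above the separated molecules at ωB97M-V/def2-TZVP//B3LYP-D3(BJ)/def2-SVP in the gas phase of the allyl member lies 2.2 kcal/mol above that of the methoxymethyl member. The blind forecast of 0.6 kcal/mol for the gap between the two barriers in electronic energy above the separated molecules at ωB97M-V/def2-TZVP//B3LYP-D3(BJ)/def2-SVP in the gas phase came out 1.6 kcal/mol too small.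

The varied group stands on C5, and the next bond to ask about is C7-C5, then N1-C6 at the methylene end. How long is each of them at the transition state, how far has each come, and how evenly do they form? The bond orders are of Wiberg's kind, in the IAO basis, at B3LYP-D3(BJ)/def2-SVP. The two members are about the same in the C7-C5 distance, the N1-C6 distance, the mean share of their change in bond order that the two forming bonds have made and the synchronicity, all at the transition state. As for the position along the path, the transition state is early in both members.

Where the step ends, the reaction energy in electronic energy between the separate, relaxed molecules of the two sides at ωB97M-V/def2-TZVP//B3LYP-D3(BJ)/def2-SVP in the gas phase for the methoxymethyl member, -69.2 kcal/mol, and that for the allyl member, -69.2 kcal/mol, are about the same. Finally, the barrier in electronic energy above the separated molecules at B3LYP-D3(BJ)/def2-SVP in the gas phase for the allyl member, 4.4 kcal/mol, is higher than that for the methoxymethyl member, 2.6 kcal/mol.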